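`Clc1cccc([C:1]2=[C:2](Cl)[CH2:9][C:8](=[O:4])[CH2:3]2)c1`

Notes for later, so start with the drawing. The reactant is a five-membered ring with a ketone in it and one ring double bond. Walking round the ring by label: C1, C2, C9, C8, C3, and back to C1. C1 carries the chloroaryl group, a benzene ring with its chlorine meta to the attachment point. C2 carries a chlorine of its own, and C1 and C2 are joined by the ring double bond. C8 is the carbonyl carbon, with O4 on it. Its neighbours C3 and C9 are both methylene carbons: C3 sits next to the aryl-bearing C1, C9 next to the chlorine-bearing C2. So the two sides of the carbonyl are different.

The step as drawn: `Clc1cccc([C:1]2=[C:2](Cl)[CH2:9][C:8](=[O:4])[CH2:3]2)c1>>[O+:4]#[C-:8].Clc1cccc([C:1]([C:2](Cl)=[CH2:9])=[CH2:3])c1`.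

As drawn, from left to right, this step is a cheletropic loss of carbon monoxide from a cyclic ketone to a diene.

Reading across the arrow: C9-C8 breaks and C3-C8 breaks, so C8 leaves the ring with O4 on it. C8-O4 rises to a triple bond. C1-C3 rises to a double bond, C9-C2 rises to a double bond, and C2-C1 drops to a single bond. C3 and C9 end up as the methylene ends of the diene, with the aryl group still on C1 and the chlorine still on C2.

What should happen, going by the structures alone? The forecaster reasoned that both ring bonds to C8 would be cut in a single event. The barrier should then be set by the cost of stretching two bonds at once. The forecaster expected one passage over a single saddle, with no intermediate and no second phase. It pictured the second bond going in the same continuous descent. The forecaster argued that allyl-like character on the side breaking first should spread better into the aryl ring than onto a lone chlorine, but mistook the side that allows this: breaking C3-C8 leaves the aryl group on the middle carbon of the allyl unit, and only breaking C9-C8 puts it on an end. On that mistaken premise, C3-C8 on the aryl side was expected to lengthen earlier, and C9-C8 was expected to lag. The transition state should be central, with both ring bonds stretched. It reasoned that the carbon-oxygen bond would still be short of triple at the saddle.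

Now along the path, from the reactant end. Barriers are counted from the minimum at the reactant end of the path; unless something else is named they are given in electronic energy, in the gas phase, at B3LYP-D3(BJ)/def2-SVP. Bond orders are Wiberg bond orders in the IAO basis.

What to watch in the molecule is the pair of ring bonds that hold the carbonyl carbon. At 3% of the stretch of the path in which the bonds change the electronic energy at B3LYP-D3(BJ)/def2-SVP in the gas phase is 20.4 kcal/mol above the minimum at the reactant end of the path, with C9-C8 at 1.62 Å (bond order 0.89), C3-C8 at 1.57 Å (0.92).

Next the top of the climb: where does the transition state lie? The transition state comes at 52% of the stretch of the path in which the bonds change. And what do the two ring bonds look like at that point? At 52% of the stretch of the path in which the bonds change the electronic energy at B3LYP-D3(BJ)/def2-SVP in the gas phase is 56.4 kcal/mol above the minimum at the reactant end of the path, with C9-C8 at 2.16 Å (bond order 0.39), C3-C8 at 2.09 Å (0.43).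

The climb to this saddle comes out as a barrier of 56.4 kcal/mol in electronic energy above the minimum at the reactant end of the path at B3LYP-D3(BJ)/def2-SVP in the gas phase. Beside it stands a barrier of 57.2 kcal/mol in electronic energy above the minimum at the reactant end of the path at ωB97M-V/def2-TZVP//B3LYP-D3(BJ)/def2-SVP in the gas phase. On the height, the blind forecast of 49.0 kcal/mol for the barrier in electronic energy above the minimum at the reactant end of the path at B3LYP-D3(BJ)/def2-SVP in the gas phase was 7.4 kcal/mol too low. As for where the saddle sits, the blind forecast that the transition state would be central holds: judged by how far the bond changes have come, the transition state is central. The shape of the path comes next. The forecast that the path would run in one stage holds: along the path the bonds change in one stage.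

Do the two ring bonds at the carbonyl carbon change together or one after the other? C9-C8 reaches half of its change at 45% of the stretch of the path in which the bonds change, and C3-C8 reaches half of its change at 48% of that stretch. At the transition state, C9-C8 and C3-C8 are about equally far along. The blind forecast that C3-C8 would change before C9-C8 along the path has the numbers leaning against it: they put C9-C8, the longer bond at the saddle, slightly ahead, though not by enough on every measure for a firm call.

Beyond the saddle, the same pair of ring bonds is the thing to look at. At 99% of the stretch of the path in which the bonds change the electronic energy at B3LYP-D3(BJ)/def2-SVP in the gas phase is 39.7 kcal/mol above the minimum at the reactant end of the path, with C9-C8 at 2.70 Å (bond order 0.05), C3-C8 at 2.66 Å (0.06). The point at 99% of that stretch is not the path's end: its energy stands 10.0 kcal/mol above the minimum at the product end of the path. The step has a 29.7 kcal/mol reaction energy in electronic energy between the minima at the two ends of the path at B3LYP-D3(BJ)/def2-SVP in the gas phase. B3LYP-D3(BJ)/def2-SVP puts this step's reaction energy too high: on the same geometries ωB97M-V/def2-TZVP gives +24.5 kcal/mol.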